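The forecaster thought first of what the drawing offers: `FC(F)C[C:5](CC(F)F)=[O+:1][O-:7].C[OH:2]>>C[O:2][C:5](CC(F)F)(CC(F)F)[O:1][OH:7]`. As drawn, from left to right, this step is a gas-phase addition of the O-H bond of a single water or alcohol molecule across a carbonyl oxide. Partner A is `[O-:7][O+:1]=[C:5](CC(F)F)CC(F)F`, which bears O1, C5 and O7, and partner B is `C[OH:2]`, which bears O2 and H2. In partner A, C5 stands double-bonded to O1, O1 bears a formal positive charge, and the terminal O7 bears a formal negative charge. C5 also carries two identical chains, each a methylene group ending in a carbon with two fluorine atoms, which makes four fluorine atoms in all. Partner B is methanol, a methyl group on O2, with H2 as its hydroxyl hydrogen. Neither partner contains a ring. As drawn, C5-O2 forms, O7-H2 forms and O2-H2 breaks. On the product side C5-O1 drops to a single bond, and the two partners have become one molecule with no atom lost.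

The forecaster reasoned that C5 was the electrophilic centre and that O7 was the basic end of the chain. It expected O2 to come in at C5 as a nucleophile while H2 passed over to O7 in one concerted motion. The forecaster judged the product to be a strongly bound closed-shell molecule. It concluded that the step should be strongly exothermic and that the transition state should come early on the path. The forecaster argued that the two carbon chains on C5 should impede the approach of O2 and should donate some electron density. It thought that this would raise the barrier. The forecaster reasoned that the four fluorine atoms should pull the other way. It expected their inductive effect to make C5 more electrophilic and to ease the negative character developing along the oxygen chain. The forecaster concluded that the complex of the two partners would lie below the separated molecules and that the saddle point would lie above them in enthalpy. The forecaster pictured H2 at the saddle point still attached to O2 by a stretched bond. It expected the new O7-H2 contact to be still long at that point.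

The energies of the step come next. For all of them, barriers are counted from the separated molecules; unless something else is named they are given in enthalpy, in the gas phase, at ωB97M-V/def2-TZVP//B3LYP-D3(BJ)/def2-SVP. The calculation assigns the step a reaction energy in enthalpy between the separate, relaxed molecules of the two sides at ωB97M-V/def2-TZVP//B3LYP-D3(BJ)/def2-SVP in the gas phase that comes to -43.2 kcal/mol. The computed profile has a barrier in enthalpy above the complex of the two partners at ωB97M-V/def2-TZVP//B3LYP-D3(BJ)/def2-SVP in the gas phase that comes to 6.3 kcal/mol. Beside it stands a barrier in enthalpy above the separated molecules at ωB97M-V/def2-TZVP//B3LYP-D3(BJ)/def2-SVP in the gas phase that comes to -4.8 kcal/mol. The blind forecast of 4.5 kcal/mol for the barrier in enthalpy above the separated molecules at ωB97M-V/def2-TZVP//B3LYP-D3(BJ)/def2-SVP in the gas phase was 9.3 kcal/mol too high. The minus sign means that the saddle point lies below the separated molecules, which first bind to a complex 11.1 kcal/mol below them.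

What does it cost to bring the two partners into the shape of the saddle point? The electronic distortion energy of partner A at B3LYP-D3(BJ)/def2-SVP in the gas phase, 19.1 kcal/mol, is larger than that of partner B, 9.4 kcal/mol. The distorted pair then binds with an electronic interaction energy of -37.1 kcal/mol between the two distorted partners at the transition state at B3LYP-D3(BJ)/def2-SVP in the gas phase. How do the frontier orbitals of the partners line up? Partner A has the HOMO of partner A at -6.9 eV at B3LYP-D3(BJ)/def2-SVP and the LUMO of partner A at -2.6 eV at B3LYP-D3(BJ)/def2-SVP. Partner B has the HOMO of partner B at -7.3 eV at B3LYP-D3(BJ)/def2-SVP and the LUMO of partner B at 1.4 eV at B3LYP-D3(BJ)/def2-SVP. The gap from the HOMO of partner B to the LUMO of partner A at B3LYP-D3(BJ)/def2-SVP, 4.6 eV, is smaller than the gap from the HOMO of partner A to the LUMO of partner B at B3LYP-D3(BJ)/def2-SVP, 8.3 eV.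

The geometry of the saddle point is the next question, and three distances define it. The new carbon-oxygen link has a C5-O2 distance of 1.42 Å at the product end of the path and a C5-O2 distance of 2.00 Å at the transition state. The bond that breaks has an O2-H2 distance of 0.98 Å at the reactant end of the path and an O2-H2 distance of 1.10 Å at the transition state. The forecast of 1.06 Å for O2-H2 was 0.04 Å too short, which counts as a hit. The bond that forms to hydrogen has an O7-H2 distance of 0.97 Å at the product end of the path and an O7-H2 distance of 1.40 Å at the transition state. The forecast of 1.48 Å for O7-H2 was 0.08 Å too long, which counts as a hit.

How much charge crosses between the partners, and how far have the bonds come? The charges are IAO charges and the bond orders are of Wiberg's kind, in the IAO basis, at B3LYP-D3(BJ)/def2-SVP. Partner B has given up 0.05 e of charge at the transition state, and partner A has taken up 0.05 e of charge at the transition state. Among the atoms, the calculation places -0.56 e on O2 at the reactant end of the path and -0.48 e on O2 at the transition state. For the carbon under attack it places 0.35 e on C5 at the reactant end of the path and 0.40 e on C5 at the transition state. The receiving oxygen has -0.48 e on O7 at the reactant end of the path and -0.47 e on O7 at the transition state. The travelling hydrogen has 0.34 e on H2 at the reactant end of the path and 0.32 e on H2 at the transition state. The bond order of C5-O2 at the transition state, 0.34, and that of O7-H2, 0.32, are about the same. The bond that breaks keeps an O2-H2 bond order of 0.56 at the transition state, and the bond to O1 has a C5-O1 bond order of 1.34. C5-O2 has made 35% of its change in bond order, O7-H2 has made 32% of its change in bond order and O2-H2 has made 30% of its change in bond order. Along the path O7-H2 and O2-H2 change together, and at the transition state, O7-H2 and O2-H2 are about equally far along. The path has a single stage. The three forming and breaking bonds have made 32% of their change in bond order on average at the transition state. The blind forecast that the transition state would be early holds: the transition state is early.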